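Frontier orbitals come first, for the two molecules on the left of this reaction: `C1CO[B:5]([CH2:4][C:9]#[CH:8])O1.c1coc([CH:1]=[O:2])n1>>c1coc([C@H:1]([CH:8]=[C:9]=[CH2:4])[O:2][B:5]2OCCO2)n1`. Partner A is `[CH:8]#[C:9][CH2:4][B:5]1OCCO1`, which bears C4, B5, C8 and C9, and partner B is `[O:2]=[CH:1]c1ncco1`, which bears C1 and O2. Partner A has the HOMO of partner A at -7.0 eV at B3LYP-D3(BJ)/def2-SVP and the LUMO of partner A at 0.8 eV at B3LYP-D3(BJ)/def2-SVP. Partner B has the HOMO of partner B at -7.6 eV at B3LYP-D3(BJ)/def2-SVP and the LUMO of partner B at -2.3 eV at B3LYP-D3(BJ)/def2-SVP. Which filled orbital sits closer to the other molecule's empty one? The gap from the HOMO of partner A to the LUMO of partner B at B3LYP-D3(BJ)/def2-SVP, 4.6 eV, is smaller than the gap from the HOMO of partner B to the LUMO of partner A at B3LYP-D3(BJ)/def2-SVP, 8.4 eV.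

As drawn, from left to right, this step is a propargylboration of an aldehyde, in which the far end of the triple bond takes the carbonyl carbon over a ring of six.

Now the drawing. C4 is a methylene carbon joined to boron on one side and to the alkyne carbon C9 on the other, and C8, at the far end of the triple bond, carries a hydrogen. B5 sits in a five-membered ring with two oxygens. C1 is the aldehyde carbon, joined to a five-membered ring that holds oxygen and nitrogen. Two bonds form, C8-C1 and B5-O2, and one breaks, C4-B5. Along the way C9-C4 gains double-bond character and O2-C1 drops to a single bond. C8-C9 goes from triple to double.

At the top of the pass, how long are the three bonds, and how far has each come? The optimised structure has 2.21 Å for C8-C1 and 1.57 Å for B5-O2 and 1.73 Å for C4-B5 at the transition state. The bond orders are of Wiberg's kind, in the IAO basis and the charges are IAO charges, at B3LYP-D3(BJ)/def2-SVP. B5-O2 has covered 61% of the way to its product bond order at the transition state, and C8-C1 has covered 29% of the way to its product bond order. C4-B5 has covered 29% of the way to its product bond order. As for the sequence, along the path C4-B5 lags behind B5-O2. Where does that place the saddle point between the two ends? On average the three forming and breaking bonds stand at 40% of their change in bond order at the transition state, and the saddle point is early. How many stages does the path have? The path has a single stage.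

Now the energies. What follows is free energy (harmonic, 1 atm) at ωB97M-V/def2-TZVP on geometries from B3LYP-D3(BJ)/def2-SVP in the gas phase, with each barrier counted from the separated molecules, wherever nothing else is named. The climb comes out as a barrier of 27.2 kcal/mol above the separated molecules, in free energy (harmonic, 1 atm) at ωB97M-V/def2-TZVP//B3LYP-D3(BJ)/def2-SVP in the gas phase. What does it cost to bend each partner into shape, and what pays it back? The 37.3 kcal/mol of electronic energy to distort partner A, the 10.1 kcal/mol of electronic energy to distort partner B and the electronic interaction energy of -42.7 kcal/mol between them add up to the barrier of 4.7 kcal/mol in electronic energy above the separated molecules at B3LYP-D3(BJ)/def2-SVP in the gas phase. Where does the step end? It ends with a -25.0 kcal/mol reaction energy between the separate, relaxed molecules of the two sides, in free energy (harmonic, 1 atm) at ωB97M-V/def2-TZVP//B3LYP-D3(BJ)/def2-SVP in the gas phase.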